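`C[C:6]1(C)[C:3](=O)[O:9][C@@H:1]1c1ccncc1>>C[C:6](C)=[CH:1]c1ccncc1.O=[C:3]=[O:9]`

`C[C:6]1(C)[C:3](=O)[O:9][C@@H:1]1c1ccccc1Cl>>C[C:6](C)=[CH:1]c1ccccc1Cl.O=[C:3]=[O:9]`

Each of the two reactions drawn here, read from left to right, is a loss of carbon dioxide from a beta-lactone ([2+2] cycloreversion to an alkene).

What stays the same is the core: the 4-pyridyl member and the 2-chlorophenyl member each start from a four-membered lactone ring. Going round that ring, C1 carries one hydrogen and the changed group, C6 carries two methyl groups, C3 is the carbonyl carbon, and O9 is the ring oxygen that links C3 back to C1. Two ring bonds break in both reactions, C6-C3 and C1-O9, and no bond forms between atoms that started apart. C6-C1 rises to a double bond, and O9-C3 rises to a double bond. The one thing that differs is the group on C1. In the 4-pyridyl member it is a pyridine ring, joined through the carbon opposite the ring nitrogen. In the 2-chlorophenyl member it is a benzene ring with a chlorine on the ring carbon next to the point of attachment. Either way, the group sits directly on C1, an atom that loses a bond. The products are carbon dioxide, made up of C3, O9 and the carbonyl oxygen, and an alkene with the two methyl groups on C6 and the hydrogen and the changed group on C1.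

No structure is optimised anew for either level: the geometries are those of B3LYP-D3(BJ)/def2-SVP; a barrier means, for both members, the height above the reactant at its lowest located minimum; all barriers here are electronic energies in the gas phase; two barriers that lie 1.0 kcal/mol or less apart count as too close to call.

At M06-2X/def2-TZVP, the 4-pyridyl member has a barrier of 46.3 kcal/mol and the 2-chlorophenyl member one of 47.4 kcal/mol; the gap is 1.1 kcal/mol, and the lower barrier is the 4-pyridyl member's.

The 4-pyridyl member comes to a barrier of 45.7 kcal/mol at ωB97M-V/def2-TZVP, the 2-chlorophenyl member to one of 46.6 kcal/mol: the two lie 0.9 kcal/mol apart, too close to call.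

The 4-pyridyl member's barrier moves by -0.6 kcal/mol from M06-2X/def2-TZVP to ωB97M-V/def2-TZVP, the 2-chlorophenyl member's by -0.8 kcal/mol: the gap (the 2-chlorophenyl member's barrier less the 4-pyridyl member's) goes from +1.1 kcal/mol to +0.9 kcal/mol and so moves by 0.2 kcal/mol.

Across 196 counted pairs of 106 reactions in this class, the median size of a barrier's move is 0.6 kcal/mol, that of a gap's move 0.3 kcal/mol; 0.5 kcal/mol or less holds for eight of ten gaps; among the 145 pairs with a called gap at M06-2X/def2-TZVP the order is the same at ωB97M-V/def2-TZVP for 139, the other way round for none and too close to call for 6; this pair is one of those counted.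

If a further pair of this class is in question, the gap at ωB97M-V/def2-TZVP is estimated as the gap at M06-2X/def2-TZVP, plus or minus 0.5 kcal/mol in eight cases of ten; the barriers themselves move at least twice as far: 0.6 kcal/mol in the median against 0.3 kcal/mol; none of these numbers says how accurate either level is.

This pair's gap moves by 0.2 kcal/mol, within the 0.5 kcal/mol that eight of ten keep; the 4-pyridyl member has the lower barrier at M06-2X/def2-TZVP; at ωB97M-V/def2-TZVP the two are too close to call.

How often such an estimate holds was counted on some computed cases of the class; for further cases it may hold less often.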